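Right, structures before anything else. One molecule is `CC[N:1]=[N+:5]=[N-:6]`. An ethyl group sits on N1, N1 is bonded to N5, and N5 is bonded to the terminal N6. The other molecule is `[N:8]#[C:7]S(=O)(=O)c1ccc(Cl)cc1`. Its cyano group is C7 triple-bonded to N8, and C7 sits directly on the sulfur of a sulfonyl group. That sulfur also carries a chlorophenyl ring. Now I write the whole step down: `CC[N:1]=[N+:5]=[N-:6].O=S(=O)(c1ccc(Cl)cc1)[C:7]#[N:8]>>CC[n:1]1[n:5][n:6][n:8][c:7]1S(=O)(=O)c1ccc(Cl)cc1`. I count two new bonds, N1-C7 and N6-N8. The sulfonyl group stays on C7. The ring in the drawn product has five members.

The step drawn here, read from left to right, is a 1,3-dipolar cycloaddition of an organic azide to a cyano group.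

So, the open questions. How high is the barrier? In which kind of energy do I count it? And from which starting point? I settle the convention now: unless the sentence names something else, read every energy as electronic energy at ωB97M-V/def2-TZVP on geometries from B3LYP-D3(BJ)/def2-SVP in the gas phase and every barrier as measured from the separated molecules.

I start with the bare electronic energy. The calculation finds a 14.3 kcal/mol barrier at ωB97M-V/def2-TZVP//B3LYP-D3(BJ)/def2-SVP in the gas phase, in electronic energy, above the separated molecules.

I go through the kinds of energy one at a time. Zero-point energy is the vibrational energy that a molecule keeps even at absolute zero. I put it in and reach a 15.2 kcal/mol barrier at ωB97M-V/def2-TZVP//B3LYP-D3(BJ)/def2-SVP in the gas phase, in electronic energy with zero-point energy, above the separated molecules. Enthalpy is my next stop. There I find a 14.8 kcal/mol barrier at ωB97M-V/def2-TZVP//B3LYP-D3(BJ)/def2-SVP in the gas phase, in enthalpy, above the separated molecules. Free energy comes after that. I land on a 28.2 kcal/mol barrier at ωB97M-V/def2-TZVP//B3LYP-D3(BJ)/def2-SVP in the gas phase, in free energy (harmonic, 1 atm), above the separated molecules. Now I change the handling of the low modes. That brings me to a 29.1 kcal/mol barrier at ωB97M-V/def2-TZVP//B3LYP-D3(BJ)/def2-SVP in the gas phase, in free energy (low modes after Grimme, 1 atm), above the separated molecules. The standard state is the last thing to change. Same saddle point, and I have a 26.3 kcal/mol barrier at ωB97M-V/def2-TZVP//B3LYP-D3(BJ)/def2-SVP in the gas phase, in free energy (harmonic, 1 M), above the separated molecules and a 27.2 kcal/mol barrier at ωB97M-V/def2-TZVP//B3LYP-D3(BJ)/def2-SVP in the gas phase, in free energy (low modes after Grimme, 1 M), above the separated molecules.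

Every one of these stands on the separated molecules. But the two molecules also form a complex, and that minimum is the reactant end of the path. So I move my zero there. Counting from it, I get a 19.5 kcal/mol barrier at ωB97M-V/def2-TZVP//B3LYP-D3(BJ)/def2-SVP in the gas phase, in electronic energy, above the complex of the two partners. The same zero carries a 21.2 kcal/mol barrier at ωB97M-V/def2-TZVP//B3LYP-D3(BJ)/def2-SVP in the gas phase, in free energy (low modes after Grimme, 1 atm), above the complex of the two partners.

How far apart do the two zeros lie? Counted from the complex of the two partners the barrier in electronic energy at B3LYP-D3(BJ)/def2-SVP in the gas phase is 9.3 kcal/mol higher than counted from the separated molecules. The depth of the complex is no sharp number here: in a double-zeta basis close partners borrow each other's basis functions, and that lowers both the complex and the transition state by a few kcal/mol against the separated molecules.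

That leaves the far end of the path, the closed ring.

The step shows a -35.2 kcal/mol reaction energy at B3LYP-D3(BJ)/def2-SVP in the gas phase, in electronic energy, between the minima at the two ends of the path.

The reaction has a -37.8 kcal/mol reaction energy at ωB97M-V/def2-TZVP//B3LYP-D3(BJ)/def2-SVP in the gas phase, in electronic energy, between the minima at the two ends of the path.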